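Start with what the forecaster could see, and what stayed hidden. It had the two drawn molecules, the bonds that change, and the question; it had no energy and no geometry. You are in the same position for a moment, so look at the structures with me. Partner A is `C[C:5]([CH3:6])=[NH:1]`, which bears N1, H6, C5 and C6, and partner B is `[CH2:2]=[CH:8]N=C`, which bears C2 and C8. The whole step is `C=N[CH:8]=[CH2:2].C[C:5](=[NH:1])[CH3:6]>>C=N[CH:8]([NH:1][C:5](C)=[CH2:6])[CH3:2]`, and the product is `C=NC(C)NC(=C)C`.

What must happen? Read it off the drawing. H6 sits on the methyl carbon C6, and C6-H6 breaks. H6 goes to the terminal vinyl carbon, where H6-C2 forms. The imine nitrogen attacks the inner vinyl carbon, where N1-C8 forms. C6-C5 rises to a double bond, C5-N1 drops to a single bond, and C8-C2 drops to a single bond. Count the atoms that take part, going round: N1, C5, C6, H6, C2, C8. That is a ring of six atoms at the transition state.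

How did the forecaster argue from there? The forecaster reasoned that the substituents would give no great help. It thought that the vinyl group next to nitrogen should be a reluctant acceptor at its inner carbon. It reasoned that a plain methyl group would be a poor giver of hydrogen, and that the imine nitrogen would be only a middling nucleophile. From these points it expected a rather high barrier. For the geometry, the forecaster pictured the hydrogen roughly midway in its transfer, with the new bond from carbon to hydrogen expected to be still stretched. It expected the new bond from nitrogen to carbon to be still long, since it thought that heavy-atom bonding should trail the motion of the hydrogen. The forecaster judged that the bonds would be about midway in their change and that the energy released would be small, so it expected a central transition state.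

Now the calculation. What does the saddle point look like? The calculation gives H6-C2 at 1.31 Å and N1-C8 at 2.22 Å and C6-H6 at 1.51 Å at the transition state. One convention before we go on: the bond orders are of Wiberg's kind, in the IAO basis and the charges are IAO charges, at B3LYP-D3(BJ)/def2-SVP. With that settled, H6-C2 stands at 57% of its change in bond order at the transition state, and N1-C8 stands at 33% of its change in bond order. For the bond that is given up, C6-H6 stands at 62% of its change in bond order. Over all of them, the three forming and breaking bonds have made 51% of their change in bond order on average.

How high is the climb? A second convention: unless something else is named, an energy here is an electronic energy at M06-2X/def2-TZVP on geometries from B3LYP-D3(BJ)/def2-SVP in the gas phase, and a barrier is counted from the separated molecules. The calculation gives a 40.1 kcal/mol barrier in electronic energy above the separated molecules at M06-2X/def2-TZVP//B3LYP-D3(BJ)/def2-SVP in the gas phase.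

Now take the items one by one. On the position of the saddle point: the blind forecast that the transition state would be central holds: this is a central transition state. On the bond from hydrogen to carbon: the blind forecast of 1.45 Å for H6-C2 at the transition state came out 0.14 Å too long, which counts as a hit. On the bond from nitrogen to carbon: the forecast of 1.98 Å for N1-C8 came out 0.24 Å too short. On the barrier: the blind forecast of 33.0 kcal/mol for the barrier in electronic energy above the separated molecules at M06-2X/def2-TZVP//B3LYP-D3(BJ)/def2-SVP in the gas phase came out 7.1 kcal/mol too low.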